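Read from left to right, `COC(=O)C[C:7]1=[CH:6][CH:4]=[CH:1][C:2](C)(C)[S:8]1>>COC(=O)C[C:7](/[CH:6]=[CH:4]\[CH:1]=[C:2](C)C)=[S:8]` needs one bond to break, S8-C2, and no bond forms between atoms that were apart. The ring as drawn has six atoms: S8, C2, C1, C4, C6 and C7. C2 carries two methyl groups, and C7 carries a methylene linked to the ester group.

What becomes of the double bonds once the ring is open? S8-C7 rises to a double bond. C4-C6 rises to a double bond, and so does C2-C1. C6-C7 drops to a single bond, and C1-C4 drops to a single bond. The step drawn here, read from left to right, is a six-electron ring opening of a 2H-thiopyran, in which the bond from sulfur to the saturated ring carbon breaks, to an open-chain thiocarbonyl compound with a cis middle double bond.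

The structures leave two questions open: how high is the barrier of this step, and how far does that number differ from level to level? The saddle point and the minima on both sides were optimised at B3LYP-D3(BJ)/def2-SVP. Every other level taken up here is a single point on those geometries.

What does the step look like at the geometries' own level? Unless something else is named, an energy here is an electronic energy at B3LYP-D3(BJ)/def2-SVP in the gas phase, and a barrier is counted from the reactant at its lowest located minimum. For this step the calculation gives a 24.8 kcal/mol barrier at B3LYP-D3(BJ)/def2-SVP in the gas phase, in electronic energy, above the reactant at its lowest located minimum. Beside it stands a reaction energy of 13.1 kcal/mol at B3LYP-D3(BJ)/def2-SVP in the gas phase, in electronic energy, between the reactant and the product, each at its lowest located minimum.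

What remains when the dispersion term is taken out and the basis set stays? The step then has a 24.2 kcal/mol barrier at B3LYP/def2-SVP//B3LYP-D3(BJ)/def2-SVP in the gas phase, in electronic energy, above the reactant at its lowest located minimum. The opened chain comes with a reaction energy of 8.9 kcal/mol at B3LYP/def2-SVP//B3LYP-D3(BJ)/def2-SVP in the gas phase, in electronic energy, between the reactant and the product, each at its lowest located minimum. At B3LYP-D3(BJ)/def2-SVP, in electronic energy, the D3(BJ) dispersion term moves the barrier, counted from the reactant at its lowest located minimum, by 0.6 kcal/mol, which counts as about the same.

The basis set is the next thing to change. What appears with the dispersion term kept and the other basis set in place? Here the step has a 23.8 kcal/mol barrier at B3LYP-D3(BJ)/6-31G(d)//B3LYP-D3(BJ)/def2-SVP in the gas phase, in electronic energy, above the reactant at its lowest located minimum. With it goes a reaction energy of 11.6 kcal/mol at B3LYP-D3(BJ)/6-31G(d)//B3LYP-D3(BJ)/def2-SVP in the gas phase, in electronic energy, between the reactant and the product, each at its lowest located minimum. Going from B3LYP-D3(BJ)/def2-SVP to B3LYP-D3(BJ)/6-31G(d)//B3LYP-D3(BJ)/def2-SVP, in electronic energy in the gas phase, moves the barrier, counted from the reactant at its lowest located minimum, by 1.0 kcal/mol, which counts as about the same.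

And with that basis set and the dispersion term taken out again? The saddle point then stands at a 23.2 kcal/mol barrier at B3LYP/6-31G(d)//B3LYP-D3(BJ)/def2-SVP in the gas phase, in electronic energy, above the reactant at its lowest located minimum. The two ends of the step are separated by a reaction energy of 7.4 kcal/mol at B3LYP/6-31G(d)//B3LYP-D3(BJ)/def2-SVP in the gas phase, in electronic energy, between the reactant and the product, each at its lowest located minimum. Going from B3LYP-D3(BJ)/def2-SVP to B3LYP/6-31G(d)//B3LYP-D3(BJ)/def2-SVP, in electronic energy in the gas phase, lowers the barrier, counted from the reactant at its lowest located minimum, by 1.6 kcal/mol.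

Now another functional on the basis set of the geometries: what does PBE0-D3(BJ)/def2-SVP give? The answer for the saddle point is a 28.9 kcal/mol barrier at PBE0-D3(BJ)/def2-SVP//B3LYP-D3(BJ)/def2-SVP in the gas phase, in electronic energy, above the reactant at its lowest located minimum. The open chain stands at a reaction energy of 17.9 kcal/mol at PBE0-D3(BJ)/def2-SVP//B3LYP-D3(BJ)/def2-SVP in the gas phase, in electronic energy, between the reactant and the product, each at its lowest located minimum. Going from B3LYP-D3(BJ)/def2-SVP to PBE0-D3(BJ)/def2-SVP//B3LYP-D3(BJ)/def2-SVP, in electronic energy in the gas phase, raises the barrier, counted from the reactant at its lowest located minimum, by 4.1 kcal/mol.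

One level remains, and it differs from the geometries' own level in functional and in basis set at once. What does ωB97M-V/def2-TZVP give for the same saddle point? The calculation arrives at a 32.8 kcal/mol barrier at ωB97M-V/def2-TZVP//B3LYP-D3(BJ)/def2-SVP in the gas phase, in electronic energy, above the reactant at its lowest located minimum. For the two ends it has a reaction energy of 20.2 kcal/mol at ωB97M-V/def2-TZVP//B3LYP-D3(BJ)/def2-SVP in the gas phase, in electronic energy, between the reactant and the product, each at its lowest located minimum. Going from B3LYP-D3(BJ)/def2-SVP to ωB97M-V/def2-TZVP//B3LYP-D3(BJ)/def2-SVP, in electronic energy in the gas phase, raises the barrier, counted from the reactant at its lowest located minimum, by 8.0 kcal/mol.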